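What sits on the atoms that react? The reaction as drawn is `F/[CH:1]=[CH:9]/[CH:7]=[CH2:3].Clc1ccccc1[CH:5]=[O:6]>>F[C@H:1]1[CH:9]=[CH:7][CH2:3][C@H:5](c2ccccc2Cl)[O:6]1`. Fluorine sits on C1, at one end of the four-carbon chain, and the other end, C3, is a bare methylene end. C5 is the aldehyde carbon and carries a benzene ring with an ortho chlorine. O6 is the aldehyde oxygen.

As drawn, from left to right, this step is a hetero-Diels-Alder reaction of a diene with a heterodienophile.

Which bonds have to change? C3-C5 forms and C1-O6 forms, closing a six-membered ring. In the same step C7-C9 rises to a double bond, while C3-C7, C9-C1 and C5-O6 each drop to a single bond.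

What should one brace for? The forecaster reasoned that a carbonyl group would be a poor dienophile for a neutral diene. It expected a strong carbon-oxygen double bond and a poor orbital match to push the barrier above those of ordinary carbon-carbon cycloadditions. The forecaster thought the fluorine on C1 would do little to ease this. The forecaster reasoned that trading two pi bonds for two new single bonds would be a gain. It expected the strong carbonyl pi bond and the lost conjugation with the ring to subtract from that gain.

How high is the climb, and how much does the answer hang on the method? The setting, unless another is named: electronic energy, ωB97M-V/def2-TZVP//B3LYP-D3(BJ)/def2-SVP, the gas phase, with a barrier measured from the separated molecules. The transition state computed for this step is the exo one; the endo one lies lower in energy. On the geometries optimised at B3LYP-D3(BJ)/def2-SVP, the saddle point's and those of the minima on both sides, the barrier in electronic energy above the separated molecules in the gas phase comes to 16.6 kcal/mol at B3LYP-D3(BJ)/def2-SVP, 16.2 kcal/mol at B3LYP-D3(BJ)/6-31G(d), 18.1 kcal/mol at M06-2X/6-31G(d), 14.5 kcal/mol at PBE0-D3(BJ)/def2-SVP and 21.8 kcal/mol at ωB97M-V/def2-TZVP. For the barrier itself, the blind forecast of 28.0 kcal/mol for the barrier in electronic energy above the separated molecules at ωB97M-V/def2-TZVP//B3LYP-D3(BJ)/def2-SVP in the gas phase came out 6.2 kcal/mol too high.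

What does each swap of level do to the geometry's own value? Changing only the basis set is the plainest test. Going from B3LYP-D3(BJ)/def2-SVP to B3LYP-D3(BJ)/6-31G(d)//B3LYP-D3(BJ)/def2-SVP, in electronic energy in the gas phase, moves the barrier, counted from the separated molecules, by 0.4 kcal/mol: the two values count as about the same. Next, going from B3LYP-D3(BJ)/def2-SVP to M06-2X/6-31G(d)//B3LYP-D3(BJ)/def2-SVP, in electronic energy in the gas phase, raises the barrier, counted from the separated molecules, by 1.5 kcal/mol. The last swap keeps the basis set: going from B3LYP-D3(BJ)/def2-SVP to PBE0-D3(BJ)/def2-SVP//B3LYP-D3(BJ)/def2-SVP, in electronic energy in the gas phase, lowers the barrier, counted from the separated molecules, by 2.1 kcal/mol.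

Does the medium change the count? At B3LYP-D3(BJ)/def2-SVP, in electronic energy, the SMD (solvation model based on density) continuum model of acetonitrile in place of the gas phase moves the barrier, counted from the separated molecules, by 0.5 kcal/mol: the two values count as about the same. A second continuum test comes next: at B3LYP-D3(BJ)/def2-SVP, in electronic energy, a conductor-like polarizable continuum model of toluene in place of the gas phase moves the barrier, counted from the separated molecules, by 0.6 kcal/mol: the two values count as about the same. One further check remains: at B3LYP-D3(BJ)/def2-SVP, in electronic energy, the SMD (solvation model based on density) continuum model of toluene in place of the gas phase moves the barrier, counted from the separated molecules, by 0.7 kcal/mol: the two values count as about the same.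

Where does the step lead? The path has a reaction energy of -32.1 kcal/mol at ωB97M-V/def2-TZVP//B3LYP-D3(BJ)/def2-SVP in the gas phase, in electronic energy, between the minima at the two ends of the path. The step shows a reaction energy of -27.8 kcal/mol at B3LYP-D3(BJ)/def2-SVP in the gas phase, in electronic energy, between the minima at the two ends of the path. The two sides have a reaction energy of -35.4 kcal/mol at ωB97M-V/def2-TZVP//B3LYP-D3(BJ)/def2-SVP in the gas phase, in electronic energy, between the separate, relaxed molecules of the two sides. The blind forecast of -15.0 kcal/mol for the reaction energy in electronic energy between the separate, relaxed molecules of the two sides at ωB97M-V/def2-TZVP//B3LYP-D3(BJ)/def2-SVP in the gas phase came out 20.4 kcal/mol too high.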